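A ring of six reacting atoms carries the bond changes in `O=[N+]([O-])c1ccc(/[CH:1]=[CH:3]/[O:4][CH2:5][C:9]#[CH:6])cc1>>O=[N+]([O-])c1ccc([C@H:1]([CH:6]=[C:9]=[CH2:5])[CH:3]=[O:4])cc1`. As drawn, from left to right, this step is a propargyl Claisen-type [3,3]-sigmatropic rearrangement to an allene. The ring's atoms, read along the chain of the reactant, are C1, C3, O4, C5, C9 and C6. The reactant is an enol ether with a para-nitrophenyl group on C1, and its carbon-carbon double bond between C1 and C3 is drawn trans. C1 and C3 each bear one hydrogen. O4 carries a propargyl group, in which C5 is the methylene carbon and C9 and C6 are the alkyne carbons, with one hydrogen on the terminal C6. The product is an aldehyde with an allenyl group. On the product side, C1-C6 forms and joins the two ends of the chain. O4-C5 breaks, and the oxygen then has no bond to the propargyl carbon. C3-O4 rises to a double bond, which makes C3 the carbon of a formyl group with O4 as its carbonyl oxygen. C1-C3 drops to a single bond. C5-C9 rises to a double bond, and C5 becomes a methylene end of the allene. C9-C6, a triple bond in the reactant, is a double bond in the product, with C9 as the central allene carbon. C1 is a stereocentre in the product, drawn as one enantiomer. The geometries, the harmonic frequencies and the energies all come from one level, B3LYP-D3(BJ)/def2-SVP in the gas phase; a reaction energy here is the product side's energy less the reactant side's, taken between the reactant and the product, each at its lowest located minimum; throughout this class one molecule becomes another. In electronic energy the reaction energy is -18.1 kcal/mol, with zero-point energy -19.2 kcal/mol: this step's correction comes to -1.1 kcal/mol. Every vibration keeps some energy even at absolute zero, its zero-point energy; no molecule is gained or lost here, so the correction reflects stiffer or softer vibrations, not more or fewer of them. For the 14,077 computed steps of whatever class in which one molecule becomes another, the largest with 26 non-hydrogen atoms, the correction has a median of 0.0 kcal/mol, and four in five lie between -0.9 kcal/mol and +1.8 kcal/mol; so a step of no known class is estimated by its electronic reaction energy unchanged, with 1.8 kcal/mol as the margin. Counting this class alone, 197 steps give a median correction of -0.9 kcal/mol, four in five between -1.2 kcal/mol and -0.3 kcal/mol; the step told here stands inside that range. The class's rule gives a further step's reaction energy with zero-point energy as its electronic reaction energy less 0.9 kcal/mol, give or take 0.6 kcal/mol, that range's farthest reach from its median; the margins told here describe the correction's spread, not the reaction energy's accuracy. Worked on this step, the rule by the count of molecules keeps -18.1 kcal/mol; computed: -19.2 kcal/mol; 1.1 kcal/mol apart, inside the count's margin of 1.8 kcal/mol. The class's rule yields -18.1 kcal/mol less 0.9 kcal/mol, that is -19.0 kcal/mol, and leaves 0.2 kcal/mol to the computed -19.2 kcal/mol: inside the class's margin of 0.6 kcal/mol; here the class's rule comes nearer.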